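`C=[C:4]=[N:6]C.C[C:5](=O)[OH:7]`

The forecaster judged the central carbon C4 to be the electrophilic site on seeing `C=[C:4]=[N:6]C.C[C:5](=O)[OH:7]>>C=[C:4]([N:6](C)[C:5](C)=O)[OH:7]`, and it reasoned that the lone pair of N6 would be the nucleophilic end.

Partner A is `C[C:5](=O)[OH:7]`, which bears C5 and O7, and partner B is `C=[C:4]=[N:6]C`, which bears C4 and N6. What must happen can be read from the drawing. In partner A, O7 carries the hydroxyl proton and is bonded to C5, the carbonyl carbon of the acetyl group. In partner B, C4 stands between a methylene end and N6, which bears a methyl group. In the product the hydroxyl stands on C4 and the acetyl group on N6. So C4-O7 forms, N6-C5 forms, C5-O7 breaks and N6-C4 drops to a single bond. The reacting atoms C4, O7, C5 and N6 make a ring of four atoms at the transition state.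

How high should the climb to that ring be? The forecaster reasoned that a ring of four atoms would keep the barrier up. It expected C5 to pass through a roughly tetrahedral arrangement there, with its carbonyl group outside the ring. It argued that the polar, complementary partners would pull the barrier down, since C4 should be strongly electrophilic and the methyl group should make N6 a good nucleophile. It reasoned from both sides to a single value for the barrier.

What should the partial bonds look like? The forecaster expected the forming C4-O7 and the breaking C5-O7 to be of similar length and moderately stretched, because both must change through a single ring. It expected the transition state to be central between reactants and product, shifted toward neither end.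

Take the forming carbon-oxygen bond. The product structure of the calculation has C4-O7 at 1.36 Å at the product end of the path. The saddle point has C4-O7 at 1.87 Å at the transition state. The forecast of 1.82 Å for C4-O7 was 0.05 Å too short, which counts as a hit.

The bond that is lost comes next. Partner A enters the path with C5-O7 at 1.36 Å at the reactant end of the path. The optimised saddle point has C5-O7 at 1.64 Å at the transition state. The forecast of 1.80 Å for C5-O7 was 0.16 Å too long. C4-O7 at the transition state, 1.87 Å, is longer than C5-O7, 1.64 Å.

The remaining partial bond joins the two partners through nitrogen. The calculation has N6-C5 at 1.82 Å at the transition state, and the path ends with N6-C5 at 1.40 Å at the product end of the path.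

Now the height of the climb. Energies are given in electronic energy at ωB97M-V/def2-TZVP//B3LYP-D3(BJ)/def2-SVP in the gas phase, unless something else is named, and a barrier is counted from the separated molecules. With the saddle point and the minima on both sides kept as optimised at B3LYP-D3(BJ)/def2-SVP, the barrier in electronic energy above the separated molecules in the gas phase comes to 45.4 kcal/mol at B3LYP-D3(BJ)/def2-SVP, 52.2 kcal/mol at M06-2X/def2-TZVP and 49.7 kcal/mol at ωB97M-V/def2-TZVP. The blind forecast of 30.0 kcal/mol for the barrier in electronic energy above the separated molecules at ωB97M-V/def2-TZVP//B3LYP-D3(BJ)/def2-SVP in the gas phase was 19.7 kcal/mol too low.

Which partner pays for the shape of the saddle point? The electronic distortion energy of partner A at B3LYP-D3(BJ)/def2-SVP in the gas phase, 40.0 kcal/mol, is larger than that of partner B, 11.7 kcal/mol. The 40.0 kcal/mol of electronic energy to distort partner A, the 11.7 kcal/mol of electronic energy to distort partner B and the electronic interaction energy of -6.3 kcal/mol between them add up to the barrier of 45.4 kcal/mol in electronic energy above the separated molecules at B3LYP-D3(BJ)/def2-SVP in the gas phase.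

Which way does charge move? The charges are IAO charges and the bond orders are of Wiberg's kind, in the IAO basis, at B3LYP-D3(BJ)/def2-SVP. Partner A has taken up 0.09 e of charge at the transition state, and partner B has given up 0.09 e of charge at the transition state. Partner B brings the HOMO of partner B at -6.2 eV at B3LYP-D3(BJ)/def2-SVP, and partner A brings the LUMO of partner A at 0.2 eV at B3LYP-D3(BJ)/def2-SVP. The two pairings of frontier orbitals stand side by side: the gap from the HOMO of partner B to the LUMO of partner A at B3LYP-D3(BJ)/def2-SVP, 6.3 eV, is smaller than the gap from the HOMO of partner A to the LUMO of partner B at B3LYP-D3(BJ)/def2-SVP, 7.6 eV.

How does the path run? The path runs in one stage. Along the path C4-O7 and N6-C5 change together, and along the path C5-O7 and N6-C5 change together. The saddle point has a synchronicity of 0.96 at the transition state.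

How far has each bond come at the saddle point? The bond order of N6-C5 at the transition state, 0.46, is larger than that of C4-O7, 0.39. The saddle point has a bond order of 0.60 for C5-O7 at the transition state, and beside it stands a bond order of 1.57 for N6-C4. N6-C5 has made 40% of its change in bond order, and C4-O7 has made 37% of its change in bond order. C5-O7 has made 44% of its change in bond order, and at the transition state, C5-O7 and N6-C5 are about equally far along. On average the three forming and breaking bonds stand at 40% of their change in bond order at the transition state.

Where, then, does the saddle point stand between the two ends? The blind forecast that the transition state would be central holds: this is a central transition state.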